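The nitrone `[CH2:6]=[N+:8]([O-:2])C1CC1` carries a cyclopropyl group on N8, and its carbon C6 is a plain methylene end. The alkyne `[CH:9]#[C:5]c1c(F)c(F)c(F)c(F)c1F` has a pentafluorophenyl group on its internal carbon C5, and its terminal carbon C9 bears hydrogen. The second alkyne, `C#Cc1cc(F)cc(F)c1`, has a 3,5-difluorophenyl group in that same place.

What happens to these atoms? The reaction as drawn is `C1CC1[N+:8](=[CH2:6])[O-:2].Fc1c(F)c(F)c([C:5]#[CH:9])c(F)c1F>>Fc1c(F)c(F)c([C:5]2=[CH:9][O:2][N:8](C3CC3)[CH2:6]2)c(F)c1F`. C6-C5 forms, O2-C9 forms, and a ring of five atoms closes. C6-N8 drops to a single bond, and C5-C9 drops from a triple to a double bond.

Where does the change sit? The group that varies stands directly on C5, one end of a new bond. The pentafluorophenyl ring has fluorines at both ortho positions and at the para position, and the 3,5-difluorophenyl ring has hydrogens there. The two meta fluorines are common to both rings.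

What might one foresee from this? The forecaster reasoned that the nitrone would act as the electron-rich partner and the alkyne as the electron-poor one. Five fluorines should draw charge from the triple bond more strongly than two, and that pull should ease the closure of C6 onto C5. The ortho fluorines beside C5 might twist the ring, but the forecaster judged that loss to be small beside the electronic gain. The forecaster concluded that the pentafluorophenyl member would have the lower barrier, and it guessed a size for the gap as well.

Unless the sentence names something else, read every energy as electronic energy at ωB97M-V/def2-TZVP on geometries from B3LYP-D3(BJ)/def2-SVP in the gas phase and every barrier as measured from the separated molecules. On the order of the two barriers, the blind forecast that the pentafluorophenyl member would have the lower barrier holds: the barrier in electronic energy above the separated molecules at ωB97M-V/def2-TZVP//B3LYP-D3(BJ)/def2-SVP in the gas phase for the 3,5-difluorophenyl member, 13.4 kcal/mol, is higher than that for the pentafluorophenyl member, 11.9 kcal/mol. The blind forecast of 2.0 kcal/mol for the gap by which the pentafluorophenyl member would lie below the other, both barriers taken in electronic energy above the separated molecules at ωB97M-V/def2-TZVP//B3LYP-D3(BJ)/def2-SVP in the gas phase, came out 0.5 kcal/mol too large, which counts as a hit.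

What does the change do to the barrier, then? In the calculation, the barrier in electronic energy above the separated molecules at ωB97M-V/def2-TZVP//B3LYP-D3(BJ)/def2-SVP in the gas phase of the 3,5-difluorophenyl member lies 1.5 kcal/mol above that of the pentafluorophenyl member.

What do the two saddle points look like? Bond orders are Wiberg bond orders in the IAO basis, at B3LYP-D3(BJ)/def2-SVP. The bond to look at next is the one that ends on the substituted carbon. The pentafluorophenyl member shows a C6-C5 distance of 2.26 Å at the transition state of the pentafluorophenyl member, and the 3,5-difluorophenyl member shows a C6-C5 distance of 2.23 Å at the transition state of the 3,5-difluorophenyl member.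

What of the other new bond, O2-C9, and the progress of the pair? The two members are about the same in the O2-C9 distance, the mean share of their change in bond order that the two forming bonds have made and the synchronicity, all at the transition state.

How evenly do the two forming bonds close within each member? At the transition state of the pentafluorophenyl member, O2-C9 and C6-C5 are about equally far along, and O2-C9 and C6-C5 are about equally far along at the transition state of the 3,5-difluorophenyl member. Along the path, the transition state is early in both members.

Where does the step end? The products are `Fc1c(F)c(F)c(C2=CON(C3CC3)C2)c(F)c1F` for the pentafluorophenyl member and `Fc1cc(F)cc(C2=CON(C3CC3)C2)c1` for the 3,5-difluorophenyl member. The reaction energy in electronic energy between the separate, relaxed molecules of the two sides at ωB97M-V/def2-TZVP//B3LYP-D3(BJ)/def2-SVP in the gas phase for the pentafluorophenyl member, -53.4 kcal/mol, is lower than that for the 3,5-difluorophenyl member, -51.9 kcal/mol.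

How do the two barriers stand at the level of the geometries? The barrier in electronic energy above the separated molecules at B3LYP-D3(BJ)/def2-SVP in the gas phase for the 3,5-difluorophenyl member, 9.3 kcal/mol, is higher than that for the pentafluorophenyl member, 7.4 kcal/mol.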